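Begin with the drawing: `C(=C)[C@]1([C@H]([C@H](C)[C@]23CCC(=O)[C@H]2[C@@](C)([C@H](C)CC3)[C@H](OC(CSc2[n:4][c:6](c3c(n2)[nH]cc3)[NH:8][C:5](=[O:1])[CH2:7][N:2]2CCCC2)=O)C1)O)C`. You asked how its amide turns. Walk in from the vinyl group, which sits on a fused carbon skeleton carrying a ketone and a hydroxyl. An ester oxygen on that skeleton leads through a carbonyl and a methylene to sulfur, and sulfur joins a pyrimidine ring fused to a pyrrole ring. Ring carbon C6 of the pyrimidine holds N8, which bears H8 and meets carbonyl carbon C5. C5 carries O1 and methylene C7, and C7 ends at N2 of a pyrrolidine ring. The moving part is C5-N8. No bond forms or breaks: this is a turn around the bond from carbon to nitrogen in an N-aryl amide.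

The forecaster read the start as the less favoured amide geometry, with H8 beside O1 and the heteroaryl ring on the same side as C7, crowding the pyrrolidine arm. The end looked like the usual secondary amide arrangement, with C6 beside O1 and H8 pointing towards C7. The forecaster thought the end gained in several ways: H8 could reach the lone pair of N2 and lay next to N4, O1 could rest near a carbon-hydrogen of the pyrrole ring, the ring stayed coplanar with the amide, and the dipoles lined up better. That pointed to a deeper drop than a simple anilide gives. The barrier, the forecaster reasoned, came from breaking the conjugation of N8 with the carbonyl, already weakened by the electron-poor pyrimidine ring, which could keep drawing on N8 at the saddle. Starting from the upper form took a good part off that climb. At the saddle the forecaster pictured C5-N8 losing its partial double bond and stretching, with N8 slightly pyramidal.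

The origin of both energies and geometries is OrbMol v2 (a neural network potential). H8 and C6 trade places: H8 is on the side of O1 in the form it leaves, C6 in the form it reaches. The torsion angle O1-C5-N8-H8 is about 15° in the form it leaves, 78° at the transition state and about 170° in the form it reaches. The torsion O1-C5-N8-C6 moves from about -175° through -65° in the transition state to about 5°. At the saddle point H8 and C6 straddle the carbonyl plane and lean toward O1. At the transition state C5-N8 reads 1.45 Å; it is 1.38 Å in the form it leaves and 1.38 Å in the form it reaches. For the axis at the saddle point the guess came to 1.44 Å, 0.01 Å too short. The total of the bond angles around N8 is 359° in the form it leaves, about 350° at the transition state and 359° in the form it reaches. The group joined through C6-N8 turns as well: in the form it leaves the tilt about C6-N8, counted from flat, is about 35°, at the saddle point about 20°, in the form it reaches about 20°. C5-C7 turns as well on the way: the dihedral angle N8-C5-C7-N2 runs from about -115° through -174° in the transition state to about 175°. The potential aims to copy ωB97M-V in def2-TZVPD.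

Now turn to the energies. Numbers mean gas-phase electronic energy, measured from the first minimum. The turn passes over a saddle point 9.0 kcal/mol above the start. A single initial conformer stands behind the barrier. For the barrier the forecast was 11.0 kcal/mol, 2.0 kcal/mol too high. The second minimum sits 1.8 kcal/mol below the first, giving a return barrier of 10.8 kcal/mol. The guess of -6.5 kcal/mol for the end minus the start turned out 4.7 kcal/mol too low. Just one of the two ways over the top was computed.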